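`CC(=O)N[C@@]1(C)C[C@@H:1]2[N:2]=[N:4][C@@:3]1(C)[N:7]=[N:6]2`

The bicyclic reactant has two bridgehead carbons, C1 and C3, and the groups on them differ. C3 carries a methyl group and is bonded to a quaternary ring carbon that bears a second methyl group and an acetamido group. C1 carries one hydrogen and is bonded to a methylene group, which completes the two-carbon bridge to that quaternary carbon. The nitrogen of the acetamido group is among none of the reacting atoms. The two remaining bridges are each a pair of doubly bonded nitrogens, N2-N4 and N7-N6, with N2 and N6 on C1, and N4 and N7 on C3. The atoms C1, N2, N4, C3, N7 and N6 make up a six-membered ring. The reaction as drawn is `CC(=O)N[C@@]1(C)C[C@@H:1]2[N:2]=[N:4][C@@:3]1(C)[N:7]=[N:6]2>>CC(=O)N[C@@]1(C)C[CH:1]=[N:2][N:4]=[C:3]1C.[N:6]#[N:7]`. The step drawn here, read from left to right, is a retro-Diels-Alder loss of dinitrogen from the bicyclic adduct of an azine and an alkene.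

Two bonds break, C3-N7 and N6-C1, and the N7-N6 pair leaves as dinitrogen. In the same step C3-N4 and C1-N2 each rise to a double bond, N2-N4 drops to a single bond, and N7-N6 rises to a triple bond. The methylene carbon and the quaternary carbon stay singly bonded to each other on both sides of the arrow, and the remaining ring holds six atoms.

Energies are given in electronic energy at B3LYP-D3(BJ)/def2-SVP in the gas phase, unless something else is named, and a barrier is counted from the minimum at the reactant end of the path. The bond orders are of Wiberg's kind, in the IAO basis. The bonds to look at on the climb are C3-N7 and N6-C1: the point at 26% of the stretch of the path in which the bonds change has an electronic energy at B3LYP-D3(BJ)/def2-SVP in the gas phase of 9.5 kcal/mol above the minimum at the reactant end of the path, with 1.80 Å for C3-N7 (bond order 0.60), 1.76 Å for N6-C1 (0.63).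

How high is the barrier? The calculation gives a 9.8 kcal/mol barrier above the minimum at the reactant end of the path, in electronic energy at B3LYP-D3(BJ)/def2-SVP in the gas phase. Beside it stands a 12.8 kcal/mol barrier above the minimum at the reactant end of the path, in electronic energy at ωB97M-V/def2-TZVP//B3LYP-D3(BJ)/def2-SVP in the gas phase.

Where does the transition state lie? Early or late is judged here by the bond orders: on average the two breaking bonds have come 43% of their way at the transition state (early under 40%, late over 60%), which makes it central; the place on the way, in per cent of the stretch, is a second measure. On that second measure, 30% of the stretch of the path in which the bonds change lies before the transition state.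

Do C3-N7 and N6-C1 change together or one after the other? Along the path C3-N7 and N6-C1 change together. At the transition state, C3-N7 and N6-C1 are about equally far along. C3-N7 is half changed at 34% of the stretch of the path in which the bonds change, and N6-C1 is half changed at 35% of that stretch. Along the path the bonds change in one stage.

On the descent, C3-N7 and N6-C1 are again the bonds to look at: the point at 98% of the stretch of the path in which the bonds change has an electronic energy at B3LYP-D3(BJ)/def2-SVP in the gas phase of 18.8 kcal/mol below the minimum at the reactant end of the path, with 2.43 Å for C3-N7 (bond order 0.05), 2.51 Å for N6-C1 (0.05). The path goes on beyond the point at 98% of that stretch: the energy there is still 15.8 kcal/mol above the minimum at the product end of the path. The step as a whole has a -34.6 kcal/mol reaction energy between the minima at the two ends of the path, in electronic energy at B3LYP-D3(BJ)/def2-SVP in the gas phase.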